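How far can a person get with this reaction from the drawn structures alone, before any calculation?

Let us begin with what the forecaster could see and what it could not. It had the structures, the bonds that change, the level, the medium and the question put to it. It saw no number of the calculation, neither an energy nor a length. Start where it started, with the reaction as drawn: `COC(=O)[CH:2]=[N+:6]=[N-:4].COC(OC)[C:1]#[C:9]C>>COC(=O)[C@H:2]1[N:6]=[N:4][C:9](C)=[C:1]1C(OC)OC`.

As drawn, from left to right, this step is a 1,3-dipolar cycloaddition of a diazo compound to an alkyne.

Partner A is `COC(=O)[CH:2]=[N+:6]=[N-:4]`, which bears C2, N4 and N6, and partner B is `C[C:9]#[C:1]C(OC)OC`, which bears C1 and C9.

Read the drawing atom by atom. C2 carries the ester group and one hydrogen, and it is bonded to N6, with N4 at the end of the chain. C1 carries a carbon with two methoxy groups, and C9 carries a methyl group. Two bonds form, C2-C1 and N4-C9, and a five-membered ring closes through C2, N6, N4, C9 and C1. C2-N6 drops to a single bond, and C1-C9 drops to a double bond.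

The forecaster reasoned that C2 would be the nucleophilic end of the dipole. It thought that C1 would accept electron density better than C9, since the methoxy oxygens would withdraw and the methyl group would push the other way, but this is probably mistaken, as both effects should leave C9 the better acceptor. The forecaster expected both forming bonds to be long at the transition state, with N4-C9 the longer of the two. The forecaster reasoned that the ester group would make the dipole a poorer nucleophile at some cost in activation. It expected the alkyne to be only mildly activated. The forecaster judged the barrier above the weakly bound complex from those two points. The forecaster reasoned that both bonds would still be far from their final lengths while the alkyne would already be bent; it concluded that the transition state would be central.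

Now the calculation. The saddle point has a single imaginary frequency of 445i cm-1, and along the path the bonds change in one stage. The new carbon-carbon bond comes next. The optimised structure has C2-C1 measuring 2.21 Å at the transition state. The forecast of 2.22 Å for C2-C1 proved 0.01 Å too long, which counts as a hit. Turn to the other new bond: the saddle point shows N4-C9 measuring 2.27 Å. The forecast of 2.42 Å for N4-C9 proved 0.15 Å too long, which counts as a hit. The ring at the product end of the path has C2-C1 measuring 1.49 Å at the product end of the path and N4-C9 measuring 1.44 Å.

Charges are IAO charges and bond orders are Wiberg bond orders in the IAO basis, at B3LYP-D3(BJ)/def2-SVP. How far have the bonds come at the saddle point? The forming bonds carry a bond order of 0.30 for C2-C1 at the transition state and a bond order of 0.28 for N4-C9. Among the bonds inside the partners, the same structure has a bond order of 1.25 for C2-N6, a bond order of 2.46 for C1-C9 and a bond order of 2.30 for N6-N4. C2-C1 has made 30% of its change in bond order, and N4-C9 has made 26% of its change in bond order. On average the two forming bonds stand at 28% of their change in bond order. The structure also has a synchronicity of 0.92 at the transition state. The blind forecast that the transition state would be central does not hold: the transition state is early.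

The orbitals of the two partners come next. The gap from the HOMO of partner B to the LUMO of partner A at B3LYP-D3(BJ)/def2-SVP, 5.1 eV, is smaller than the gap from the HOMO of partner A to the LUMO of partner B at B3LYP-D3(BJ)/def2-SVP, 7.8 eV.

Now the energies. Unless something else is named, an energy here is an electronic energy at ωB97M-V/def2-TZVP on geometries from B3LYP-D3(BJ)/def2-SVP in the gas phase and a barrier is counted from the complex of the two partners. Across the whole step the calculation gives a reaction energy that comes to -45.1 kcal/mol in electronic energy between the minima at the two ends of the path at ωB97M-V/def2-TZVP//B3LYP-D3(BJ)/def2-SVP in the gas phase.

The climb can be split into what each partner spends on distortion and what the two distorted partners give back to each other. The electronic distortion energy of partner B at B3LYP-D3(BJ)/def2-SVP in the gas phase, 9.5 kcal/mol, is smaller than that of partner A, 21.3 kcal/mol. The 21.3 kcal/mol of electronic energy to distort partner A, the 9.5 kcal/mol of electronic energy to distort partner B and the electronic interaction energy of -20.7 kcal/mol between them add up to the barrier of 10.1 kcal/mol in electronic energy above the separated molecules at B3LYP-D3(BJ)/def2-SVP in the gas phase.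

The step itself, then, carries a barrier of 23.7 kcal/mol in electronic energy above the complex of the two partners at ωB97M-V/def2-TZVP//B3LYP-D3(BJ)/def2-SVP in the gas phase. The blind forecast of 17.0 kcal/mol for the barrier in electronic energy above the complex of the two partners at ωB97M-V/def2-TZVP//B3LYP-D3(BJ)/def2-SVP in the gas phase proved 6.7 kcal/mol too low.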